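Read off the drawing, `CC[C:6]#[N+:4][CH2-:7].Fc1cc(F)cc([C:3]#[N:5])c1>>CC[C:6]1=[N:4][CH2:7][N:5]=[C:3]1c1cc(F)cc(F)c1` has an ethyl group on C6 and a phenyl ring on C3, and that ring carries two fluorine atoms, each meta to the cyano group. As drawn, from left to right, this step is a 1,3-dipolar cycloaddition of a nitrile ylide to a cyano group. The ylide `[CH2-:7][N+:4]#[C:6]CC` is a chain of three heavy atoms, C6, N4 and C7. C6 bears the ethyl group and a triple bond to N4, N4 carries the formal positive charge, and C7 is a methylene end with the formal negative charge. The other molecule, `[N:5]#[C:3]c1cc(F)cc(F)c1`, brings the cyano group, in which C3 is triple-bonded to N5, and C3 is attached directly to the ring. The two ring positions next to the carbon bearing C3 hold hydrogen atoms. Two bonds form: C6-C3 joins the ethyl-bearing carbon of the ylide to the cyano carbon, and C7-N5 joins the methylene end to the cyano nitrogen. Carbon meets carbon at one end of the ylide, and carbon meets nitrogen at the other. C3-N5 drops to a double bond. The new ring has five members, two of them nitrogen atoms, with a double bond at C3 and another at C6, and its methylene carbon, C7, lies between the two nitrogen atoms. The product as drawn carries no formal charges.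

Barriers from the separated molecules, in electronic energy, in the gas phase, on geometries optimised at B3LYP-D3(BJ)/def2-SVP. +2.6 kcal/mol: by so much this step's barrier moves from B3LYP-D3(BJ)/def2-SVP, 3.3 kcal/mol, to ωB97M-V/def2-TZVP, 5.9 kcal/mol. The moves of 34 steps computed alike in its class have the median +2.5 kcal/mol; eight of ten are found in the span from +1.9 kcal/mol to +3.0 kcal/mol: this step lies inside that span. On a next step computed alike the B3LYP-D3(BJ)/def2-SVP barrier and the class's median together estimate the barrier that ωB97M-V/def2-TZVP would give, allowance 0.6 kcal/mol: eight of ten or more of the counted steps lay inside. If nothing is added, this step's barrier at B3LYP-D3(BJ)/def2-SVP is 2.6 kcal/mol off the one at ωB97M-V/def2-TZVP; after the median is added the sum, 5.8 kcal/mol, stands 0.1 kcal/mol away, within the allowance. This step belongs to the 34 steps counted.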